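Read from the drawing, `FC(F)(F)Oc1c[cH:5][cH:3][cH:2][c:8]1[O:4][CH2:1][CH:7]=[CH2:11]>>FC(F)(F)OC1=C[CH:5]=[CH:3][C@@H:2]([CH2:11][CH:7]=[CH2:1])[C:8]1=[O:4]` has a benzene ring with two oxygen substituents on neighbouring carbons. C8 bears O4, and the ring carbon on the other side of C8 from C2 bears a trifluoromethoxy group. O4 carries the allyl chain: C1 is the methylene bonded to O4, C7 is a methine, and C11 is the terminal methylene of the C7-C11 double bond. C2 stands next to C8 in the ring and bears a hydrogen, and C3 and C5 continue the ring from C2, each with its own hydrogen.

As drawn, from left to right, this step is a Claisen-type [3,3]-sigmatropic rearrangement of an allyl vinyl or allyl aryl ether, sulfide or amine.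

One bond is made and one is lost: C2-C11 forms and O4-C1 breaks. C8-O4 rises to a double bond. C2-C8 drops to a single bond, and C2-C3 drops to a single bond. C3-C5 rises to a double bond. In the chain, C1-C7 rises to a double bond and C7-C11 drops to a single bond. At the saddle point C2, C8, O4, C1, C7 and C11 form a ring of six atoms with a boat shape, and C3 and C5 lie outside it. The product `[CH2:1]=[CH:7][CH2:11][C@@H:2]1[CH:3]=[CH:5]C=C(OC(F)(F)F)[C:8]1=[O:4]` is a cyclohexadienone: C8 is a ketone carbon, and C2 is a stereocentre bearing a hydrogen and the allyl chain, attached through C11, with C1 as its new terminal methylene.

In this class one molecule passes through the saddle point; its barriers here are measured from the reactant at its lowest located minimum, at B3LYP-D3(BJ)/def2-SVP, gas phase, on that level's own geometries and harmonic frequencies. The zero-point energy is the vibrational energy left at absolute zero; the saddle point's share less the starting point's is added to the electronic barrier. With zero-point energy the barrier of this step reads 35.8 kcal/mol, in electronic energy 37.6 kcal/mol: they differ by the correction, -1.8 kcal/mol. 2,211 steps counted for the class: a median correction of -1.4 kcal/mol, four in five between -1.8 kcal/mol and -0.9 kcal/mol; this step's correction lies at the lower end of that range. On a further step of the class take 1.4 kcal/mol off the electronic barrier and keep a margin of 0.5 kcal/mol: that held in at least four of five counted steps. What the median correction gives here, 36.2 kcal/mol, misses the computed 35.8 kcal/mol by 0.4 kcal/mol: inside the margin.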